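`[C@@H:5]1([CH2:9][CH2:6][CH2:3][CH2:1][N:4]1[C:2]([C@H]1C[C@H](CCC1)c1cc(-n2c(C3CC3)c(cn2)C(=O)O)ccc1)=[O:7])[CH2:8]CC`

A: A propyl chain hangs on C5, and N4 carries the carbonyl carbon C2, with O7 on it and a cyclohexane ring behind it. Further out lie a phenyl ring and a pyrazole bearing a cyclopropyl group and a carboxylic acid.

B: Show me the whole molecule. `[C@@H:5]1([CH2:9][CH2:6][CH2:3][CH2:1][N:4]1[C:2]([C@H]1C[C@H](CCC1)c1cc(-n2c(C3CC3)c(cn2)C(=O)O)ccc1)=[O:7])[CH2:8]CC`

A: The atoms that move are the ring C5-C9-C6-C3-C1-N4. The motion is a piperidine ring moving out of its chair.

B: Where does the propyl chain start out? C8 on C5 is axial in the starting chair. Whether this chair is the lower of the two was not computed.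

A: And the ring's destination is this: the two minima are a chair and a twist-boat.

B: What supplied the numbers?

A: Behind energies and structures stands OrbMol v2 (a neural network potential).

B: The forecaster, given only the drawing and the motion, took the amide at N4 as the controlling feature, with its nearly flat nitrogen holding C1, C5, C2 and O7 roughly in a plane. It reasoned that a propyl chain lying equatorial on C5 would press into the carbonyl oxygen or the cyclohexyl group on C2, which accounted for C8 standing axial in a well-relaxed chair. Leaving that chair, it judged, meant turning the ring torsions around C9, C6 and C3 and eclipsing several ring bonds. It thought the flattened nitrogen had already opened the torsion around N4, making the climb a little cheaper than in cyclohexane, and that eased gauche contacts on the axial chain trimmed the barrier further. It noted that the propyl chain had to stay roughly perpendicular to the amide plane, which limited the easiest paths. It reasoned that the twist-boat could keep C8 pseudo-axial and avoid the amide clash while retaining eclipsing and flagpole contacts milder than those in the parent carbocycle. It treated the distant aryl cyclohexane and pyrazole acid as spectators and placed the end form above the start.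

A: Counting starts at the first minimum, in gas-phase electronic energy. The chair meets a 9.6 kcal/mol barrier. The path started from a single initial conformer. On the barrier the forecaster gave 9.5 kcal/mol, which is 0.1 kcal/mol too low. The second minimum sits 2.5 kcal/mol above the first. On end minus start the forecaster said 3.8 kcal/mol, which is 1.3 kcal/mol too high. The twist-boat needs 7.1 kcal/mol for the reverse step.

B: What happens to the ring and the amide along the way?

A: The total pucker of the ring goes from 0.55 Å in the chair to 0.56 Å at the saddle and to 0.77 Å in the twist-boat. The angle sum at N4 is about 360° in the chair, 359° in the transition state and about 360° in the twist-boat. The departure from flat about N4-C2 measures about 0° in the transition structure.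

B: What stands behind those energies?

A: The potential aims to copy ωB97M-V in def2-TZVPD.

B: And beyond the twist-boat?

A: This is the first leg of a ring inversion; the way on to the other chair was not computed.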